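`FC(F)(F)c1ccc(/[CH:5]=[CH:6]/[CH2:7][SiH3:1])cc1>>FC(F)(F)c1ccc([C@@H:5]([CH:6]=[CH2:7])[SiH3:1])cc1`

`Fc1c(F)c(F)c(/[CH:5]=[CH:6]/[CH2:7][SiH3:1])c(F)c1F>>Fc1c(F)c(F)c([C@H:5]([CH:6]=[CH2:7])[SiH3:1])c(F)c1F`

As drawn, from left to right, either reaction is a 1,3-silyl shift of an allylsilane.

Both reactions share one three-carbon allyl unit and one silyl group. In each reactant Si1 is bonded to the methylene carbon C7, C7 is bonded to C6, and C6 is joined by a double bond to C5, which carries one hydrogen and an aryl ring. The silyl group changes its carbon within this unit: the Si1-C5 bond forms and the Si1-C7 bond breaks. C6-C5 drops to a single bond, and C7-C6 rises to a double bond.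

The one group that is changed is the aryl ring on C5, an atom that gains a bond to silicon. In the 4-(trifluoromethyl)phenyl member it is a benzene ring with four ring hydrogens and a trifluoromethyl group on the ring carbon opposite the one bonded to C5. In the pentafluorophenyl member the five other ring carbons all bear fluorine, and two of these fluorines stand on the ring carbons next to the one bonded to C5.

Each product is again an allylsilane, with the aryl ring now on the carbon that bears silicon. C5 is a stereocentre there, carrying hydrogen, the silyl group, the aryl ring and a vinyl group made up of C6 and C7.

Two barriers that lie 1.0 kcal/mol or less apart count as too close to call; the numbers compared are barriers at B3LYP-D3(BJ)/def2-SVP in the gas phase; no structure is optimised anew for the other kind of energy: geometries and harmonic frequencies are those of B3LYP-D3(BJ)/def2-SVP; both members' barriers are counted from the reactant at its lowest located minimum; a free energy here means 298.15 K and an ideal gas at 1 atm for every molecule.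

The barriers in electronic energy are 47.5 kcal/mol for the 4-(trifluoromethyl)phenyl member and 46.4 kcal/mol for the pentafluorophenyl member, a gap of 1.1 kcal/mol with the pentafluorophenyl member as the lower.

For the 4-(trifluoromethyl)phenyl member the barrier in free energy is 48.1 kcal/mol, for the pentafluorophenyl member it is 47.2 kcal/mol: the two lie 0.9 kcal/mol apart, too close to call.

The 4-(trifluoromethyl)phenyl member's barrier moves by +0.6 kcal/mol from electronic energy to free energy, the pentafluorophenyl member's by +0.8 kcal/mol: the gap (the pentafluorophenyl member's barrier less the 4-(trifluoromethyl)phenyl member's) goes from -1.1 kcal/mol to -0.9 kcal/mol and so moves by 0.2 kcal/mol.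

Among 245 counted pairs that 186 reactions of the class form, a single barrier moves by a median of 0.4 kcal/mol, the gap of a pair by a median of 0.3 kcal/mol, signs left aside; eight of ten gaps keep within 0.6 kcal/mol; among the 158 pairs with a called gap in electronic energy the order is the same in free energy for 145, the other way round for none and too close to call for 13; this pair is one of those counted.

If a further pair of this class is in question, the gap in electronic energy stands for the gap in free energy, give or take 0.6 kcal/mol in eight cases of ten; a single barrier moves further, though by less than twice as much: 0.4 kcal/mol in the median against 0.3 kcal/mol; how true the harmonic treatment is lies outside these numbers.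

For this pair the gap's move is 0.2 kcal/mol: within the 0.6 kcal/mol of eight in ten; and the order that is called in electronic energy cannot be called in free energy.

How often such an estimate holds was counted on some computed cases of the class; for further cases it may hold less often.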